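Which bonds have to be made and broken in `[N-:2]=[N+:6]=[O:8].CC(C)(C)OC(=O)[CH:9]=[CH2:4]>>CC(C)(C)OC(=O)[C@H:9]1[O:8][N:6]=[N:2][CH2:4]1`?

As drawn, from left to right, this step is a 1,3-dipolar cycloaddition of nitrous oxide to an alkene.

O8-C9 and N2-C4 are the two new bonds, and no bond is drawn as broken outright. O8-N6 drops to a single bond, and C9-C4 drops to a single bond.

What do the two partners bring to those atoms?

Nitrous oxide is a chain of three atoms, N2, N6 and O8, with a formal negative charge on N2 and a formal positive charge on N6. The alkene is tert-butyl acrylate, `[CH2:4]=[CH:9]C(=O)OC(C)(C)C`. Its C9 carries the tert-butyl ester group and one hydrogen, and C4 is a methylene end.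

What is new in the product?

The product `CC(C)(C)OC(=O)[C@@H:9]1[CH2:4][N:2]=[N:6][O:8]1` has a five-membered ring, closed by the two new bonds, and no formal charges. C9 now bears O8, the ester group and one hydrogen, and is a stereocentre drawn in one configuration. C4 is a methylene joined to N2.

On geometries from B3LYP-D3(BJ)/def2-SVP throughout: electronic energies in the gas phase, with barriers from the separated molecules.

This step's barrier reads 30.7 kcal/mol at M06-2X/def2-TZVP and 27.9 kcal/mol at ωB97M-V/def2-TZVP, a move by -2.8 kcal/mol. In its class the 284 steps computed alike have a median move of -2.9 kcal/mol; eight of ten of those steps lie between -3.3 kcal/mol and -2.6 kcal/mol: this step lies inside that span. On a next step computed alike the M06-2X/def2-TZVP barrier and the class's median together estimate the barrier that ωB97M-V/def2-TZVP would give, allowance 0.4 kcal/mol: for eight of ten or more of the counted steps the allowance was enough. By themselves this step's two barriers differ by 2.8 kcal/mol; after the median is added the sum, 27.8 kcal/mol, stands 0.1 kcal/mol away, within the allowance. This step is one of the 284 steps counted.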